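The first thought on seeing `Cc1ccc([C:7](=[O:4])[N:9](C)[SiH3:6])cc1>>Cc1ccc(/[C:7]([O:4][SiH3:6])=[N:9]\C)cc1` concerns where the silicon atom goes. On the left, Si6 is bonded to N9, which also carries a methyl group and the carbonyl carbon C7. On the right, Si6 is bonded to O4, and N9 is joined to C7 by a double bond. C7 carries the para-methylphenyl ring on both sides. As drawn, Si6-O4 forms and Si6-N9 breaks, while C7-O4 drops to a single bond and N9-C7 rises to a double bond. The step drawn here, read from left to right, is a 1,3-shift of a silyl group from nitrogen to oxygen.

From the structures alone, one would expect silicon to slide across the unit of N9, C7 and O4, through a ring built from those three atoms and Si6. The forecaster reasoned that silicon should tolerate a five-coordinate arrangement at the transition state. It pictured the departing nitrogen and the incoming oxygen in the apical positions, with the three hydrogens roughly equatorial. The forecaster reasoned that a silyl group without donor substituents would bring that hypervalent centre no extra stabilisation. It concluded that this should keep the barrier from being tiny. The forecaster thought that a cyclic shift of this shape would carry a cost of its own. The forecaster assumed that nitrogen and oxygen would be close in electronegativity, and it assumed, probably wrongly, that silicon would bond to both with comparable strength (Si-O bonds are normally markedly stronger than Si-N bonds). From this it inferred that the transition state should be central and roughly symmetric. It expected the breaking Si6-N9 and the forming Si6-O4 to have similar lengths there.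

Turning to the calculation, what follows is electronic energy with zero-point energy at M06-2X/def2-TZVP on geometries from B3LYP-D3(BJ)/def2-SVP in the gas phase wherever nothing else is named, with each barrier counted from the minimum at the reactant end of the path. For the passage of silicon from one heteroatom to the other, the calculation gives a barrier in electronic energy with zero-point energy above the minimum at the reactant end of the path at M06-2X/def2-TZVP//B3LYP-D3(BJ)/def2-SVP in the gas phase that comes to 9.8 kcal/mol. The blind forecast of 24.0 kcal/mol for the barrier in electronic energy with zero-point energy above the minimum at the reactant end of the path at M06-2X/def2-TZVP//B3LYP-D3(BJ)/def2-SVP in the gas phase was 14.2 kcal/mol too high. The step as a whole carries a 1.8 kcal/mol reaction energy in electronic energy with zero-point energy between the minima at the two ends of the path at M06-2X/def2-TZVP//B3LYP-D3(BJ)/def2-SVP in the gas phase.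

The saddle point itself has a single imaginary frequency of 264i cm-1. Along the path the bonds change in one stage. Within that imaginary mode, of the stretching of the two forming and breaking bonds in the imaginary mode, Si6-O4 makes up 53%.

Next come the two distances at silicon. The departing bond begins with Si6-N9 measuring 1.80 Å at the reactant end of the path, and the optimised saddle point has Si6-N9 measuring 2.01 Å at the transition state. The forecast of 1.98 Å for Si6-N9 was 0.03 Å too short, which counts as a hit. On the oxygen side, the new bond ends with Si6-O4 measuring 1.72 Å at the product end of the path, and the saddle point holds Si6-O4 measuring 1.91 Å at the transition state. The forecast of 2.02 Å for Si6-O4 was 0.11 Å too long, which counts as a hit.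

How the electrons are shared at that point is a separate question from the distances. By bond order is meant the Wiberg bond order in the IAO basis, by charge the IAO charge, at B3LYP-D3(BJ)/def2-SVP. Silicon carries a charge of 0.75 e on Si6 at the reactant end of the path, and then a charge of 0.79 e on Si6 at the transition state. Nitrogen goes from a charge of -0.43 e on N9 at the reactant end of the path to a charge of -0.35 e on N9 at the transition state. Oxygen goes from a charge of -0.49 e on O4 at the reactant end of the path to a charge of -0.54 e on O4 at the transition state.

Within the carbon-centred part of the unit, the saddle point has a bond order of 1.51 for N9-C7 and a bond order of 1.26 for C7-O4. The two bonds at silicon show a bond order of 0.47 for Si6-O4 and a bond order of 0.47 for Si6-N9.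

What remains is the position of the saddle point along the path. Si6-O4 has covered 60% of the way to its product bond order, and Si6-N9 has covered 46% of the way to its product bond order. The two forming and breaking bonds have made 53% of their change in bond order on average. The structure has a synchronicity of 0.87 at the transition state. The blind forecast that the transition state would be central holds: the transition state is central.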